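`C[C:2]1=[C:4](Cl)[C:5](=[O:8])[C:10](=[O:3])[O:9]1>>C[C:2]([C:4](Cl)=[C:5]=[O:8])=[O:9].[C-:10]#[O+:3]`

`C[C:2]1=[C:4](C(F)(F)F)[C:5](=[O:8])[C:10](=[O:3])[O:9]1>>C[C:2]([C:4](C(F)(F)F)=[C:5]=[O:8])=[O:9].[C-:10]#[O+:3]`

Read from left to right, both reactions drawn here are of one class: each is a loss of carbon monoxide from a furan-2,3-dione to an alpha-oxoketene.

What stays the same in the chloro member and the trifluoromethyl member is the ring: five atoms, four of them carbon and one oxygen, with two carbonyl groups side by side and a methyl group on the ring double bond. In the labels, O9 is the ring oxygen, joined to C2 and C10; C10 carries O3 and C5 carries O8; C2 carries the methyl group and is double-bonded to C4, which is joined to C5. Two bonds break in each reaction, O9-C10 and C10-C5, and none forms. C10 leaves with O3 attached, and the ring opens into a chain. C4-C2 drops to a single bond, while O9-C2 and C5-C4 each rise to a double bond and C10-O3 rises to a triple bond. The one change between the two reactions is the group on C4: a chlorine atom in the chloro member, a trifluoromethyl group in the trifluoromethyl member. C4 belongs to neither breaking bond; it stands directly next to C5, which loses its bond to C10. The products are carbon monoxide, from C10 and O3, and an open-chain ketene, in which C2 is a ketone carbon bearing the methyl group and C4 bears the changed group beside C5 and O8.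

For either member a barrier is the height above the reactant at its lowest located minimum; the geometries come from B3LYP-D3(BJ)/def2-SVP for both levels; the numbers compared are electronic energies in the gas phase; which barrier is the lower is said only for gaps over 1.0 kcal/mol.

At B3LYP-D3(BJ)/def2-SVP the calculation gives 30.7 kcal/mol for the chloro member and 28.3 kcal/mol for the trifluoromethyl member, a gap of 2.4 kcal/mol with the trifluoromethyl member as the lower.

The chloro member comes to a barrier of 30.5 kcal/mol at ωB97M-V/def2-TZVP, the trifluoromethyl member to one of 27.7 kcal/mol, a gap of 2.8 kcal/mol with the trifluoromethyl member as the lower.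

The change from B3LYP-D3(BJ)/def2-SVP to ωB97M-V/def2-TZVP moves the chloro member's barrier by -0.2 kcal/mol and the trifluoromethyl member's by -0.6 kcal/mol; taken as the trifluoromethyl member's barrier less the chloro member's, the gap is -2.4 kcal/mol at B3LYP-D3(BJ)/def2-SVP and -2.8 kcal/mol at ωB97M-V/def2-TZVP, a move of 0.4 kcal/mol.

Among 345 counted pairs that 238 reactions of the class form, the median size of a barrier's move is 0.7 kcal/mol, that of a gap's move 0.5 kcal/mol; 1.9 kcal/mol or less is the move of eight gaps in ten; counted over the 196 pairs whose gap is called at B3LYP-D3(BJ)/def2-SVP: the same order at ωB97M-V/def2-TZVP in 171, the other order in 2, too close to call in 23; this pair is among those counted.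

Where a further pair of the class comes in, the gap at B3LYP-D3(BJ)/def2-SVP stands for the gap at ωB97M-V/def2-TZVP, give or take 1.9 kcal/mol in eight cases of ten; the barriers themselves move somewhat further: 0.7 kcal/mol in the median against 0.5 kcal/mol, less than twice as far; the 1.9 kcal/mol comes from the spread of the gaps' moves and says nothing of the error of either level.

Here the gap moves by 0.4 kcal/mol, which is within the allowance of 1.9 kcal/mol; the pair's order holds: the trifluoromethyl member has the lower barrier at B3LYP-D3(BJ)/def2-SVP and at ωB97M-V/def2-TZVP.

How often such an estimate holds was counted on some computed cases of the class; for further cases it may hold less often.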